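`CC(C)(C)[C:4]#[N+:5][CH-:1][C:3](C)=[O:7]>>CC(C)(C)[c:4]1[o:7][c:3](C)[cH:1][n:5]1`

`C[Si](C)(C)C[C:4]#[N+:5][CH-:1][C:3](C)=[O:7]>>C[Si](C)(C)C[c:4]1[o:7][c:3](C)[cH:1][n:5]1`

The pair shown is made of two reactions of a single class: each time, from left to right as drawn, a ring closure of a C-acyl nitrile ylide to an oxazole.

One thing separates the two reactions: the tert-butyl member carries a tert-butyl group on C4 where the (trimethylsilyl)methyl member carries a (trimethylsilyl)methyl group. Each left-hand side is one open-chain molecule, a nitrile ylide with a triple bond between C4 and N5, a positive formal charge on N5, a negative formal charge on C1, and an acetyl group on C1 whose carbonyl is C3-O7. Each right-hand side is one neutral molecule, an oxazole, with the five-membered ring C4, N5, C1, C3, O7. The changes between the two sides are the same in both members. The new bond is C4-O7, and it closes the ring. No drawn bond breaks. C4-N5 goes from a triple bond to a double bond, C3-O7 drops to a single bond, C1-C3 rises to a double bond, and both formal charges are gone. The changed group stands directly on C4, an atom whose bonds change, on the left-hand side and on the right-hand side alike. In the tert-butyl member, C4 bears a carbon with three methyl groups. In the (trimethylsilyl)methyl member, C4 bears a methylene carbon, and that carbon bears the silicon with its three methyl groups.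

Reactants and products keep the structures optimised at B3LYP-D3(BJ)/def2-SVP, at whichever level their energy is computed; neither the kind of energy nor the medium changes: each number is an electronic reaction energy in the gas phase; reaction energies are ranked with their signs, the more negative being the lower, and not ranked at 1.0 kcal/mol or less apart; one definition serves both members: right-hand side less left-hand side, taken between the reactant and the product, each at its lowest located minimum.

The tert-butyl member's reaction energy at B3LYP-D3(BJ)/def2-SVP amounts to -40.0 kcal/mol, the (trimethylsilyl)methyl member's to -34.0 kcal/mol, so that the tert-butyl member lies 6.0 kcal/mol lower.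

The reaction energies at B3LYP-D3(BJ)/def2-TZVP are -37.3 kcal/mol (the tert-butyl member) and -32.7 kcal/mol (the (trimethylsilyl)methyl member): the tert-butyl member is lower in reaction energy by 4.6 kcal/mol.

On paper, the (trimethylsilyl)methyl member's reaction forwards and the tert-butyl member's backwards add up to an exchange, whose energy is the (trimethylsilyl)methyl member's reaction energy less the tert-butyl member's.

As the level changes, the tert-butyl member's reaction energy shifts by +2.7 kcal/mol, the (trimethylsilyl)methyl member's by +1.3 kcal/mol: the difference goes from +6.0 kcal/mol to +4.6 kcal/mol, a change of 1.4 kcal/mol.

For this class the count runs over 40 pairs, which draw on 41 reactions: signs aside, the median is 2.2 kcal/mol for a reaction energy's shift and 0.4 kcal/mol for a difference's change, and 0.7 kcal/mol bounds the change in eight pairs out of ten; a lower member is named at B3LYP-D3(BJ)/def2-SVP in 29 pairs; at B3LYP-D3(BJ)/def2-TZVP that member stays lower in 28, gives way in none, and the call is too close in 1; the pairs counted for the class include this pair.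

If a pair is a new one of this class, take the difference as it stands at B3LYP-D3(BJ)/def2-SVP and use that value at B3LYP-D3(BJ)/def2-TZVP: eight pairs out of ten stay within 0.7 kcal/mol; of the 29 ranked pairs the ranking survives in 28; single reaction energies are shifted at least twice as much, 2.2 kcal/mol against 0.4 kcal/mol in the median; the counts compare one setting with the other and give no verdict on either level.

In this pair the difference changes by 1.4 kcal/mol, outside the rule's 0.7 kcal/mol; the tert-butyl member stays the lower member, at B3LYP-D3(BJ)/def2-SVP and at B3LYP-D3(BJ)/def2-TZVP.

How often such an estimate holds was counted on some computed cases of the class; for further cases it may hold less often.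

On the same geometries the more reliable ωB97M-V/def2-TZVP gives reaction energies of -48.0 kcal/mol for the tert-butyl member and -42.2 kcal/mol for the (trimethylsilyl)methyl member.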